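`C1CC1[C:3]([CH:6]=[C:4]=[O:7])=[O:8].CO[C:5]#[CH:10]`

Right, let us take this one together. Two bonds form in this step, O8-C5 and C4-C10, and none breaks. Keep those two labels in mind while you read the reaction as drawn: `C1CC1[C:3]([CH:6]=[C:4]=[O:7])=[O:8].CO[C:5]#[CH:10]>>CO[c:5]1[o:8][c:3](C2CC2)[cH:6][c:4](=[O:7])[cH:10]1`.

Take the left side atom by atom. In `C1CC1[C:3]([CH:6]=[C:4]=[O:7])=[O:8]` you have a ketene end: C4 carries O7 by one double bond and C6 by another. C6 is joined to C3, and C3 holds O8 as a carbonyl oxygen and also carries the cyclopropyl ring. The partner, `CO[C:5]#[CH:10]`, is an alkyne: C5 bears the methoxy group, and C10 bears a hydrogen.

Now read the right side. The drawn product `CO[c:5]1[cH:10][c:4](=[O:7])[cH:6][c:3](C2CC2)[o:8]1` holds a six-membered ring. Trace it from O8 through C3, C6, C4, C10 and C5, and back to O8. You will find O7 still on C4, as a carbonyl oxygen on the ring, while the cyclopropyl ring stays on C3 and the methoxy group stays on C5. The drawing also asks for changes inside the old chain. C3-C6 gains double-bond character. O8-C3 drops to a single bond. C6-C4 drops to a single bond. In the alkyne partner, C5-C10 drops from a triple bond to a double bond.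

As drawn, from left to right, this step is a [4+2] cycloaddition of an alpha-oxoketene with an alkyne to a 4H-pyran-4-one.

Now the conventions for what comes next. The level is B3LYP-D3(BJ)/def2-SVP in the gas phase and the energies are given in electronic energy, unless something else is named; a barrier is counted from the complex of the two partners. Charges are IAO charges and bond orders are Wiberg bond orders in the IAO basis.

Let us walk along the path from the reactant end. Where does the transition state lie? The transition state lies at 18% of the stretch of the path in which the bonds change. Look at the pair O8 and C5 and the pair C4 and C10 there: 18% into the stretch of the path in which the bonds change, the electronic energy at B3LYP-D3(BJ)/def2-SVP in the gas phase stands at 11.0 kcal/mol above the complex of the two partners; O8-C5 is 2.66 Å long (bond order 0.02), C4-C10 is 2.10 Å long (0.31).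

How high is the barrier? The calculation gives a barrier in electronic energy above the complex of the two partners at B3LYP-D3(BJ)/def2-SVP in the gas phase that comes to 11.0 kcal/mol. Right beside it stands a barrier in electronic energy above the complex of the two partners at ωB97M-V/def2-TZVP//B3LYP-D3(BJ)/def2-SVP in the gas phase that comes to 16.3 kcal/mol.

Which of the two new bonds has come further at the transition state? C4-C10 is further along than O8-C5 at the transition state. And how far have the bond changes come overall at that point? Judged by how far the bond changes have come at the transition state, 15% on average (under 40% early, over 60% late), the transition state is early; the per cent of the stretch says where it lies on the way, which is another measure.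

Do the two new bonds change together or one after the other? Along the path C4-C10 changes before O8-C5. The path has a single stage. At what point is each new bond half changed? C4-C10 is half changed at 31% of the stretch of the path in which the bonds change, and O8-C5 is half changed at 72% of that stretch.

Now turn to O8 and C5 once more, with C4 and C10 beside them: 98% into the stretch of the path in which the bonds change, the electronic energy at B3LYP-D3(BJ)/def2-SVP in the gas phase stands at 44.0 kcal/mol below the complex of the two partners; O8-C5 is 1.48 Å long (bond order 0.95), C4-C10 is 1.47 Å long (1.06). At 98% of that stretch the path is not yet at its end: the energy there lies 20.4 kcal/mol above the minimum at the product end of the path. The step as a whole carries a -64.4 kcal/mol reaction energy in electronic energy between the minima at the two ends of the path at B3LYP-D3(BJ)/def2-SVP in the gas phase.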